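`C/[N+:8]([O-:4])=[CH:3]/c1cccc(C(F)(F)F)c1.[CH:7]#[CH:9]`

Look at the two partners before anything else. C3 carries one hydrogen and an aryl ring with a trifluoromethyl group at the meta position. N8 carries a methyl group and is bonded to O4; N8 bears the formal positive charge and O4 the formal negative one. The other partner has one hydrogen on C7, one on C9, and nothing else. Here is the step as drawn: `C/[N+:8]([O-:4])=[CH:3]/c1cccc(C(F)(F)F)c1.[CH:7]#[CH:9]>>C[N:8]1[O:4][CH:9]=[CH:7][C@H:3]1c1cccc(C(F)(F)F)c1`.

The step drawn here, read from left to right, is a 1,3-dipolar cycloaddition of a nitrone to an alkyne.

What has to change? Two bonds must form, C3-C7 and O4-C9. C3-N8 drops to a single bond, and C7-C9 drops to a double bond. The product holds a ring of five atoms: N8, O4, C9, C7 and C3.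

How high should the climb be? The forecaster expected one concerted climb. The forecaster reasoned that the alkyne brings no electronic bias and that overlap and distortion would govern the addition. It expected the main penalty to come from bending the nitrone ends toward the alkyne and bending the alkyne hydrogens back. It thought the aryl group on C3 would lose some conjugation and add to the barrier. And the far end of the path? The forecaster reasoned that trading two pi bonds for two new sigma bonds would be favourable. It reasoned that an alkyne would give more than an alkene because its pi bond would be weaker. The forecaster expected a clearly exothermic reaction.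

To put a number on the climb, you first fix the convention: unless something else is named, an energy here is an electronic energy at ωB97M-V/def2-TZVP on geometries from B3LYP-D3(BJ)/def2-SVP in the gas phase and a barrier is counted from the separated molecules. The calculation gives a 15.4 kcal/mol barrier at ωB97M-V/def2-TZVP//B3LYP-D3(BJ)/def2-SVP in the gas phase, in electronic energy, above the separated molecules. On the height of the climb, the blind forecast of 15.0 kcal/mol for the barrier in electronic energy above the separated molecules at ωB97M-V/def2-TZVP//B3LYP-D3(BJ)/def2-SVP in the gas phase came out 0.4 kcal/mol too low, which counts as a hit.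

Now, what happens when you leave the bare electronic energy? The first correction brings you to a 16.5 kcal/mol barrier at ωB97M-V/def2-TZVP//B3LYP-D3(BJ)/def2-SVP in the gas phase, in electronic energy with zero-point energy, above the separated molecules. Next stands a 15.6 kcal/mol barrier at ωB97M-V/def2-TZVP//B3LYP-D3(BJ)/def2-SVP in the gas phase, in enthalpy, above the separated molecules. Then you meet a 26.2 kcal/mol barrier at ωB97M-V/def2-TZVP//B3LYP-D3(BJ)/def2-SVP in the gas phase, in free energy (harmonic, 1 atm), above the separated molecules. Changing the treatment of the low modes brings you to a 26.8 kcal/mol barrier at ωB97M-V/def2-TZVP//B3LYP-D3(BJ)/def2-SVP in the gas phase, in free energy (low modes after Grimme, 1 atm), above the separated molecules.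

A standard state names the pressure or concentration to which a free energy refers, and for dissolved molecules that reference is a fixed molar concentration of each species.

On that footing you have a 24.3 kcal/mol barrier at ωB97M-V/def2-TZVP//B3LYP-D3(BJ)/def2-SVP in the gas phase, in free energy (harmonic, 1 M), above the separated molecules. The companion figure is a 24.9 kcal/mol barrier at ωB97M-V/def2-TZVP//B3LYP-D3(BJ)/def2-SVP in the gas phase, in free energy (low modes after Grimme, 1 M), above the separated molecules.

What if you keep the geometries and change the method? One set of structures, the saddle point and the minima on both sides as optimised at B3LYP-D3(BJ)/def2-SVP, gives a barrier in electronic energy above the separated molecules in the gas phase of 11.6 kcal/mol at B3LYP-D3(BJ)/def2-SVP, 15.9 kcal/mol at B3LYP-D3(BJ)/def2-TZVP, 12.4 kcal/mol at M06-2X/6-31G(d), 13.6 kcal/mol at PBE0-D3(BJ)/def2-TZVP and 15.4 kcal/mol at ωB97M-V/def2-TZVP. Set each against the geometry's own level. From B3LYP-D3(BJ)/def2-SVP to B3LYP-D3(BJ)/def2-TZVP//B3LYP-D3(BJ)/def2-SVP the barrier, counted from the separated molecules, rises by 4.3 kcal/mol; both barriers are in electronic energy in the gas phase. From B3LYP-D3(BJ)/def2-SVP to PBE0-D3(BJ)/def2-TZVP//B3LYP-D3(BJ)/def2-SVP the barrier, counted from the separated molecules, rises by 2.0 kcal/mol; both barriers are in electronic energy in the gas phase. From B3LYP-D3(BJ)/def2-SVP to M06-2X/6-31G(d)//B3LYP-D3(BJ)/def2-SVP the barrier, counted from the separated molecules, moves by 0.8 kcal/mol: the two values count as about the same; both barriers are in electronic energy in the gas phase.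

Finally, surround the molecules with a continuum. At B3LYP-D3(BJ)/def2-SVP, in electronic energy, a conductor-like polarizable continuum model of toluene in place of the gas phase raises the barrier, counted from the separated molecules, by 2.0 kcal/mol. At B3LYP-D3(BJ)/def2-SVP, in electronic energy, the SMD (solvation model based on density) continuum model of toluene in place of the gas phase raises the barrier, counted from the separated molecules, by 1.5 kcal/mol. At B3LYP-D3(BJ)/def2-SVP, in electronic energy, a conductor-like polarizable continuum model of acetonitrile in place of the gas phase raises the barrier, counted from the separated molecules, by 3.6 kcal/mol. At B3LYP-D3(BJ)/def2-SVP, in electronic energy, the SMD (solvation model based on density) continuum model of acetonitrile in place of the gas phase raises the barrier, counted from the separated molecules, by 2.7 kcal/mol.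

Where does the step lead? The path ends with a -38.2 kcal/mol reaction energy at B3LYP-D3(BJ)/def2-SVP in the gas phase, in electronic energy, between the minima at the two ends of the path. The calculation also has a -41.9 kcal/mol reaction energy at ωB97M-V/def2-TZVP//B3LYP-D3(BJ)/def2-SVP in the gas phase, in electronic energy, between the minima at the two ends of the path. Beside it stands a -47.0 kcal/mol reaction energy at ωB97M-V/def2-TZVP//B3LYP-D3(BJ)/def2-SVP in the gas phase, in electronic energy, between the separate, relaxed molecules of the two sides. The blind forecast of -42.0 kcal/mol for the reaction energy in electronic energy between the separate, relaxed molecules of the two sides at ωB97M-V/def2-TZVP//B3LYP-D3(BJ)/def2-SVP in the gas phase came out 5.0 kcal/mol too high.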